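Let us put the drawing on the board: `C1(c2c(CCC1)nn(c2-c1ccc(Cl)c(Cl)c1)-c1[c:1]c(OC[CH:8]=[CH2:9])c(cc1)OC)=O>>O(c1c2[c:1]([C@@H:8](CO2)[CH2:9])c(cc1)-n1nc2c(C(=O)CCC2)c1-c1ccc(c(Cl)c1)Cl)C`. We begin at C1, a ring carbon of the arene that carries neither hydrogen nor substituent. One neighbour of C1 bears the oxygen of the allyl group. The other neighbour bears a nitrogen of the five-membered ring that also carries the dichlorophenyl group. Next to the oxygen-bearing carbon, on the side away from C1, we find the methoxy group. From the oxygen, a methylene leads to C8, the inner carbon of the double bond, and C9 is its terminal methylene.

The reaction is a five-membered ring closure by an aryl radical onto an allyl group.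

We read one new bond off the two structures: C8-C1 forms. C9-C8 becomes a single bond, and C9 hangs on C8 as a methylene group outside the new ring. No bond breaks as drawn.

So we have some questions for the calculation. How far apart are C8 and C1 in the transition structure, and what has become of C9-C8 there? How high is the barrier, and where does the step finish?

The transition state has C8-C1 at 2.33 Å at the saddle point, with C9-C8 at 1.34 Å at the transition state. The reactant has C9-C8 of length 1.32 Å at the path's reactant end. The product has C9-C8 measuring 1.49 Å at the product end and a C8-C1 distance of 1.52 Å at the path's product end.

Now we turn to the energies. Here, values are gas-phase electronic energy, counted from the path's first minimum. The source of energies and structures is a neural network potential named OrbMol v2. For this closure we find a barrier of 4.5 kcal/mol. The step finishes with a -32.3 kcal/mol reaction energy, between the two end minima. The path started from one initial conformer. The potential imitates ωB97M-V in def2-TZVPD.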